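`CC(C)/[CH:1]=[S+:8]/[O-:5].c1coc([CH:3]=[CH2:7])c1>>CC(C)[C@@H:1]1[S:8][O:5][CH2:7][C@H:3]1c1ccco1`

`CC(C)/[CH:1]=[S+:8]/[O-:5].C1CC1[CH:3]=[CH2:7]>>CC(C)[C@@H:1]1[S:8][O:5][CH2:7][C@H:3]1C1CC1`

Each of the two reactions drawn here, read from left to right, is a 1,3-dipolar cycloaddition of a sulfine (a thiocarbonyl oxide) to an alkene.

The single change between the two structures is the group on C3 of the alkene: a furan ring, bound through the carbon beside its ring oxygen, in the 2-furyl member, and a saturated ring of three carbons in the cyclopropyl member. This group stands directly on a reacting atom: C3 receives a new bond in both reactions. Both members share the sulfine, a chain of the three atoms C1, S8 and O5. C1 bears one hydrogen and an isopropyl group, S8 carries a formal positive charge, and O5 a formal negative charge. In each alkene, C3 holds one hydrogen besides the varied group, and C7 is a methylene end joined to C3 by the double bond. Two bonds form, in both reactions alike: C1-C3 links the sulfine carbon to the substituted alkene carbon, and O5-C7 links the sulfine oxygen to the methylene end. C1-S8 drops to a single bond, and C3-C7 drops to a single bond. Each product is an uncharged saturated five-membered ring running C1, S8, O5, C7, C3, with the isopropyl group on C1 and the varied group, its ring intact, on C3.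

Which barrier is the lower is said only for gaps over 1.0 kcal/mol; the numbers compared are electronic energies in the gas phase; the two barriers have one kind of zero: the separated molecules; no structure is optimised anew for either level: the geometries are those of B3LYP-D3(BJ)/def2-SVP. The 2-furyl member's barrier stands at 9.8 kcal/mol and the cyclopropyl member's at 12.2 kcal/mol at B3LYP-D3(BJ)/def2-SVP; between the two lies a gap of 2.4 kcal/mol, the 2-furyl member being the lower. At B3LYP-D3(BJ)/def2-TZVP the barrier is 19.0 kcal/mol for the 2-furyl member and 20.9 kcal/mol for the cyclopropyl member, a gap of 1.9 kcal/mol with the 2-furyl member as the lower. From B3LYP-D3(BJ)/def2-SVP to B3LYP-D3(BJ)/def2-TZVP the 2-furyl member's barrier moves by +9.2 kcal/mol and the cyclopropyl member's by +8.7 kcal/mol: the gap (the cyclopropyl member's barrier less the 2-furyl member's) goes from +2.4 kcal/mol to +1.9 kcal/mol and so moves by 0.5 kcal/mol. For the 436 pairs counted in this class, which 356 reactions make up, barriers move by 9.1 kcal/mol in the median, gaps by 0.9 kcal/mol, each taken without its sign; in eight of ten pairs the gap moves by 1.5 kcal/mol at most; of the 297 pairs whose gap is called at B3LYP-D3(BJ)/def2-SVP, the order is kept at B3LYP-D3(BJ)/def2-TZVP by 243, turned round by none and too close to call for 54; the count holds this pair too. When a further pair of the class is taken up, the gap at B3LYP-D3(BJ)/def2-TZVP is usually found within 1.5 kcal/mol of the gap at B3LYP-D3(BJ)/def2-SVP; a single barrier is another matter: its median move, 9.1 kcal/mol, is at least twice the gap's, 0.9 kcal/mol; these numbers are on the change of level alone, not on how true either level is. Here the gap moves by 0.5 kcal/mol and so lies within the 1.5 kcal/mol that eight of ten keep; the 2-furyl member has the lower barrier at B3LYP-D3(BJ)/def2-SVP and at B3LYP-D3(BJ)/def2-TZVP alike: the order holds.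

How often such an estimate holds was counted on some computed cases of the class; for further cases it may hold less often.

The members are compared by their exo transition states, and the endo ones are left out.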